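`C[C:8]#[N+:7][CH2-:5].FC(F)(F)[C:3]1=[CH:9]CCC1`

Two bonds have to be made in this step, C8-C3 and C5-C9: `C[C:8]#[N+:7][CH2-:5].FC(F)(F)[C:3]1=[CH:9]CCC1>>C[C:8]1=[N:7][CH2:5][C@H:9]2CCC[C@@:3]12C(F)(F)F`. As drawn, from left to right, this step is a 1,3-dipolar cycloaddition of a nitrile ylide to an alkene. Partner A is `[CH2-:5][N+:7]#[C:8]C`, which bears C5, N7 and C8, and partner B is `FC(F)(F)[C:3]1=[CH:9]CCC1`, which bears C3 and C9. The C3-C9 double bond drops to a single bond, and the N7-C8 triple bond drops to a double bond. Partner B is a five-membered ring with a trifluoromethyl group on one alkene carbon. That carbon is C3, and C9 carries a hydrogen. In partner A, C8 carries a methyl group and C5 is a methylene end.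

Looking at this drawing, I want plain answers to a few things. Do the two new bonds close in step, or does one run ahead of the other? How far along the path does the transition state lie? Which partner gives electrons? How high is the barrier, and where does the step end?

Start with the geometry. The saddle point shows C8-C3 at 2.47 Å and C5-C9 at 2.53 Å at the transition state. The path ends with C8-C3 measuring 1.54 Å at the product end of the path and C5-C9 measuring 1.55 Å.

How far has each new bond come? Bond orders are Wiberg bond orders in the IAO basis and charges are IAO charges, at B3LYP-D3(BJ)/def2-SVP. C8-C3 stands at 19% of its change in bond order at the transition state, and C5-C9 stands at 22% of its change in bond order. C5-C9 and C8-C3 are about equally far along at the transition state, with a synchronicity of 0.92 at the transition state. The transition state is early, and the path has a single stage. In the same structure one finds a bond order of 1.62 for C3-C9 at the transition state and a bond order of 1.45 for C5-N7.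

Now the electrons. Partner A has given up 0.15 e of charge at the transition state, and partner B has taken up 0.15 e of charge at the transition state. Among the frontier orbitals, the gap from the HOMO of partner A to the LUMO of partner B at B3LYP-D3(BJ)/def2-SVP, 4.9 eV, is smaller than the gap from the HOMO of partner B to the LUMO of partner A at B3LYP-D3(BJ)/def2-SVP, 7.1 eV.

Last comes the part anyone planning a reaction looks at, the energy. Unless the sentence names something else, read every energy as electronic energy at ωB97M-V/def2-TZVP on geometries from B3LYP-D3(BJ)/def2-SVP in the gas phase and every barrier as measured from the separated molecules. The climb comes out as a barrier of 2.5 kcal/mol above the separated molecules, in electronic energy at ωB97M-V/def2-TZVP//B3LYP-D3(BJ)/def2-SVP in the gas phase. For the end of the step, the calculation has a reaction energy of -80.7 kcal/mol between the separate, relaxed molecules of the two sides, in electronic energy at ωB97M-V/def2-TZVP//B3LYP-D3(BJ)/def2-SVP in the gas phase.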